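Which bonds have to be made and broken in `COC(OC)[C:5]#[N+:4][CH-:6]/[C:1](C)=[N:8]/C>>COC(OC)[c:5]1[n:8](C)[c:1](C)[cH:6][n:4]1`? C5-N8 forms, and the drawing shows no bond breaking. C5 carries the dimethoxymethyl group and is triple-bonded to N4, which bears the formal positive charge. C6, the next atom along the chain, bears a hydrogen and the formal negative charge. C1 carries a methyl group and is double-bonded to N8, which carries the other methyl group. The drawn product holds a five-membered ring. The step drawn here, read from left to right, is a ring closure of a C-imidoyl nitrile ylide to an imidazole.

Several things need settling, and by bond order is meant the Wiberg bond order in the IAO basis, by charge the IAO charge, at B3LYP-D3(BJ)/def2-SVP. How close have C5 and N8 come at the saddle point? How much bond exists between them there? What has become of C5-N4, C6-C1 and C1-N8? Does charge shift onto either end of the new bond on the way?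

Take the distance. The optimised structure shows a C5-N8 distance of 2.62 Å at the transition state, and the path ends with a C5-N8 distance of 1.38 Å at the product end of the path. What bond does that distance carry? The calculation finds a bond order of 0.18 for C5-N8 at the transition state, and C5-N8 has made 9% of its change in bond order. The saddle point is early.

And the three neighbouring bonds? This same structure has a bond order of 2.07 for C5-N4 at the transition state, a bond order of 1.15 for C6-C1 and a bond order of 1.70 for C1-N8.

Now the charges, each atom set beside its starting value. For C5 the calculation has a charge of 0.00 e on C5 at the reactant end of the path and a charge of 0.05 e on C5 at the transition state. For N8 it has a charge of -0.33 e on N8 at the reactant end of the path and a charge of -0.32 e on N8 at the transition state.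

Only now can the energy be asked for, and its terms need stating. What follows is electronic energy at M06-2X/def2-TZVP on geometries from B3LYP-D3(BJ)/def2-SVP in the gas phase wherever nothing else is named, with each barrier counted from the minimum at the reactant end of the path. How high is the climb to this saddle point? The computed answer is a barrier in electronic energy above the minimum at the reactant end of the path at M06-2X/def2-TZVP//B3LYP-D3(BJ)/def2-SVP in the gas phase that comes to 4.5 kcal/mol. Where does the step end? The path to the ring closes with a reaction energy in electronic energy between the minima at the two ends of the path at M06-2X/def2-TZVP//B3LYP-D3(BJ)/def2-SVP in the gas phase that comes to -66.5 kcal/mol.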